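Which nitrogen of this aryl azide ends up on which carbon when it adds to a nitro-substituted alkene, and how high is the barrier each way?

Good question, and the place to begin is the drawing. The azide is `N#Cc1ccc([N:9]=[N+:6]=[N-:7])cc1`. The aromatic ring, with its cyano group in the para position, sits on N9. Next to N9 stands N6, which carries the formal plus charge, and beyond it lies the terminal N7 with the formal minus charge. The alkene is `O=[N+]([O-])[CH:4]=[CH2:3]`. Its nitro group sits on C4, and C3 is a bare methylene end. Each partner has two different ends to offer, one with a group on it and one bare.

That gives a fork. Either way, N9 and N7 each take one alkene carbon, C3-C4 and N6-N9 drop to single bonds, and a ring of five atoms appears with all three nitrogens in it. On one path, the substituted carbon at terminal nitrogen path, N9-C3 and N7-C4 form: `N#Cc1ccc([N:9]=[N+:6]=[N-:7])cc1.O=[N+]([O-])[CH:4]=[CH2:3]>>N#Cc1ccc([N:9]2[N:6]=[N:7][C@H:4]([N+](=O)[O-])[CH2:3]2)cc1`. On its rival, the substituted carbon at substituted nitrogen path, N9-C4 and N7-C3 form: `N#Cc1ccc([N:9]=[N+:6]=[N-:7])cc1.O=[N+]([O-])[CH:4]=[CH2:3]>>N#Cc1ccc([N:9]2[N:6]=[N:7][CH2:3][C@@H:4]2[N+](=O)[O-])cc1`. In the product of the rival path the nitro-bearing C4 is bonded to N9; in the product of the other path C4 is bonded to N7.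

What might one guess from these structures alone? The forecaster reasoned that the nitro group would pull electron density toward itself and leave C3 the carbon most open to attack. The forecaster assumed that the azide would stay the electron-rich partner despite the cyano group on its ring. The forecaster mistakenly judged that the azide's highest occupied orbital would be concentrated on N7, though in an azide it is larger on the substituted nitrogen, here N9. From that mistaken premise, the forecaster reasoned that this pairing would want N7 on C3 and N9 on C4. The forecaster expected that the substituted carbon at substituted nitrogen path would have the lower barrier.

What follows is electronic energy at ωB97M-V/def2-TZVP on geometries from B3LYP-D3(BJ)/def2-SVP in the gas phase, with each barrier counted from the separated molecules, wherever nothing else is named. For the two barriers, the blind forecast that the substituted carbon at substituted nitrogen path would have the lower barrier does not hold: the barrier in electronic energy above the separated molecules at ωB97M-V/def2-TZVP//B3LYP-D3(BJ)/def2-SVP in the gas phase on the substituted carbon at substituted nitrogen path, 17.1 kcal/mol, and that on the substituted carbon at terminal nitrogen path, 16.6 kcal/mol, are about the same.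

What do the two transition states look like? Start with the path that joins N9 to C3 and N7 to C4. There N7-C4 at the transition state of the substituted carbon at terminal nitrogen path, 2.19 Å, is longer than N9-C3, 2.05 Å. Now turn to the rival path, where N9 meets C4 and N7 meets C3, and where the reacting atoms form a ring of five atoms at the transition state. Here N7-C3 at the transition state of the substituted carbon at substituted nitrogen path, 1.98 Å, is shorter than N9-C4, 2.17 Å.

Back to the energies, with both structures in view. Set side by side, the barrier in electronic energy above the separated molecules at ωB97M-V/def2-TZVP//B3LYP-D3(BJ)/def2-SVP in the gas phase of the substituted carbon at terminal nitrogen path and that of the substituted carbon at substituted nitrogen path lie 0.5 kcal/mol apart, which counts as about the same. The substituted carbon at terminal nitrogen path and the substituted carbon at substituted nitrogen path lie too close to name a winner.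

What, then, can be said of the two saddle points beyond their energies? The bond orders are of Wiberg's kind, in the IAO basis, at B3LYP-D3(BJ)/def2-SVP. Their place along the path comes next: the transition state is early in both paths. Reading the forming bonds through those orders, the mean share of their change in bond order that the two forming bonds have made at the transition state of the substituted carbon at substituted nitrogen path, 38%, and that at the transition state of the substituted carbon at terminal nitrogen path, 36%, are about the same. The balance between the two forming bonds is the next question, and here the synchronicity at the transition state of the substituted carbon at terminal nitrogen path, 0.90, is larger than that at the transition state of the substituted carbon at substituted nitrogen path, 0.79.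

Then the two rings themselves, once they have closed. The reaction energy in electronic energy between the separate, relaxed molecules of the two sides at ωB97M-V/def2-TZVP//B3LYP-D3(BJ)/def2-SVP in the gas phase on the substituted carbon at substituted nitrogen path, -31.7 kcal/mol, is lower than that on the substituted carbon at terminal nitrogen path, -28.9 kcal/mol. One last look at the two barriers: the barrier in electronic energy above the separated molecules at B3LYP-D3(BJ)/def2-SVP in the gas phase on the substituted carbon at substituted nitrogen path, 10.7 kcal/mol, and that on the substituted carbon at terminal nitrogen path, 11.4 kcal/mol, are about the same.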